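What does it do to a four-membered saddle point when the hydrogen on the migrating oxygen is replaced by an amino group?

Let us draw the two reactants side by side. The hydrogen member is `C=[C:3]([OH:1])[C:9](C)(C)[C:7]#N`, and the amino member is `C=[C:3]([O:1]N)[C:9](C)(C)[C:7]#N`. Everything else is the same: a vinyl carbon C3 that carries O1, next to it the quaternary carbon C9 with two methyl groups and the cyano carbon C7. The varied group sits directly on O1, and O1 is an atom that takes part in two of the changing bonds. The whole step for the hydrogen member reads `C=[C:3]([OH:1])[C:9](C)(C)[C:7]#N>>C=[C:3]=[C:9](C)C.N#[C:7][OH:1]`. From the drawings, O1-C7 forms, C9-C7 breaks and C3-O1 breaks, and C9-C3 rises to a double bond, which gives the allene `C=[C:3]=[C:9](C)C` in both cases. The reacting atoms O1, C7, C9 and C3 make up a ring of four atoms at the transition state.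

So we have questions on the board. How high is the barrier in each member? How far has each bond to O1 come at the saddle point, and what about the carbon-carbon bond on the opposite side of the ring?

We need a convention for the energies: the level is B3LYP-D3/TZVP in the gas phase and the energies are given in electronic energy, unless something else is named; a barrier is counted from the reactant as the data set optimised it on its own. The energies are the RGD1 data set's own, at B3LYP-D3/TZVP; the set assigned each saddle point to its reaction with a trained classifier and reports no path followed from any of them at a DFT level; bond orders and charges are ours, at B3LYP-D3(BJ)/def2-SVP on the data set's geometries. On the barrier the computed answer is that from the hydrogen member to the amino member the barrier in electronic energy at B3LYP-D3/TZVP in the gas phase (above the reactant as the data set optimised it on its own) goes down by 3.7 kcal/mol, from 88.3 kcal/mol to 84.6 kcal/mol.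

Now the picture at each saddle point, and a word on the measure: bond orders are Wiberg bond orders in the IAO basis, at B3LYP-D3(BJ)/def2-SVP on the data set's geometries. The varied group stands on O1. We ask about the bonds to O1, beginning with C3-O1, the one that breaks: the share of its change in bond order that C3-O1 has made at the transition state of the hydrogen member, 61%, is smaller than that at the transition state of the amino member, 69%. The other bond to O1 is the new one to the cyano carbon, and here the two members are about the same in the share of its change in bond order that O1-C7 has made and the synchronicity, all at the transition state. Next comes C9-C7, which holds neither O1 nor the varied group: the share of its change in bond order that C9-C7 has made at the transition state of the hydrogen member, 26%, is smaller than that at the transition state of the amino member, 33%.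

Within each member we can set the bonds against one another. For the hydrogen case, at the transition state of the hydrogen member, O1-C7 and C3-O1 are about equally far along, and at the transition state of the hydrogen member, C3-O1 is further along than C9-C7. For the amino case, C3-O1 is further along than C9-C7 at the transition state of the amino member, and O1-C7 is further along than C9-C7 at the transition state of the amino member. As an overall figure, on average the three forming and breaking bonds stand at 50% of their change in bond order at the transition state of the hydrogen member, and on average the three forming and breaking bonds stand at 55% of their change in bond order at the transition state of the amino member. On the position of the saddle point, the transition state is central in both members.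

What remains is the product side, where the cyanate fragment is `N#CO` in one member and `N#CON` in the other: the reaction energy in electronic energy at B3LYP-D3/TZVP in the gas phase (between the molecules of the two sides, each as the data set optimised it on its own) for the amino member, 43.9 kcal/mol, is higher than that for the hydrogen member, 42.7 kcal/mol.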